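`Cl[C:8]1=[CH:7][CH:2]=[CH:4]C1.COC(=O)[C:1](F)=[CH2:6]>>COC(=O)[C@@:1]1(F)[C@@:8]2(Cl)C[C@H:4]([CH:2]=[CH:7]2)[CH2:6]1`

`Cl[C:8]1=[CH:7][CH:2]=[CH:4]C1.COC(=O)[C:1](Cl)=[CH2:6]>>COC(=O)[C@:1]1(Cl)[C@:8]2(Cl)C[C@@H:4]([CH:2]=[CH:7]2)[CH2:6]1`

Each of the two reactions drawn here, read from left to right, is a Diels-Alder reaction.

The single change between the two structures is the halogen on C1 of the dienophile: fluorine in the fluoro member, chlorine in the chloro member. The diene is the same in both, a cyclopentadiene ring with chlorine on C8, its double bonds C8-C7 and C2-C4 joined through C7-C2, and a methylene carbon closing the ring between C4 and C8. The dienophile is a methyl acrylate: C6 is its terminal methylene carbon, and C1 carries the methoxycarbonyl group and the halogen. In both reactions two bonds form, C8-C1 and C4-C6, and none breaks. C8-C7, C2-C4 and C1-C6 each drop to a single bond, and C7-C2 rises to a double bond. The varied halogen stands directly on C1, an atom that gains a bond. Each product is bicyclic: a six-membered ring of C1, C6, C4, C2, C7 and C8, spanned by the methylene carbon between C4 and C8. In that ring C1 holds the halogen and the ester group, its neighbour C8 holds chlorine, and the one double bond is C7-C2.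

The zero of both barriers is the separated molecules; gaps of 1.0 kcal/mol or less are left uncalled; the barriers are given in electronic energy, all of them at B3LYP-D3(BJ)/def2-SVP; both media use one set of geometries, optimised in the gas phase. In the gas phase the barrier is 6.2 kcal/mol for the fluoro member and 4.0 kcal/mol for the chloro member; the chloro member's is the lower by 2.2 kcal/mol. The fluoro member comes to a barrier of 6.4 kcal/mol in a conductor-like polarizable continuum model of acetonitrile, the chloro member to one of 4.1 kcal/mol, a gap of 2.3 kcal/mol with the chloro member as the lower. The barriers move by +0.2 kcal/mol for the fluoro member and by +0.1 kcal/mol for the chloro member between the gas phase and the conductor-like model of acetonitrile; taken as the chloro member's barrier less the fluoro member's, the gap is -2.2 kcal/mol in the gas phase and -2.3 kcal/mol in the conductor-like model of acetonitrile, a move of 0.1 kcal/mol. Among 3,459 counted pairs that 3,704 reactions of the class form, the sizes of the moves have these medians: 0.8 kcal/mol for a barrier, 0.4 kcal/mol for a gap; for eight of ten gaps the move is 1.0 kcal/mol or less; 2,014 of the pairs have a gap that is called in the gas phase: in the conductor-like model of acetonitrile the order is kept in 1,714 of these, turned round in 3 and too close to call in 297; this pair is among those counted. As for a further pair of this class, what the gap is in the gas phase serves as the estimate in the conductor-like model of acetonitrile, and eight of ten stay within 1.0 kcal/mol of that; against a gap's 0.4 kcal/mol, a barrier's own median move is 0.8 kcal/mol: twice as much or more; none of these numbers says how accurate the continuum model is. The gap of this pair moves by 0.1 kcal/mol, which lies within the 1.0 kcal/mol that covers eight cases of ten; and the order stands: the lower barrier is the chloro member's in the gas phase and in the conductor-like model of acetonitrile.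

How often such an estimate holds was counted on some computed cases of the class; for further cases it may hold less often.

The gas-phase barriers are better taken from ωB97M-V/def2-TZVP, which on the same geometries gives 13.4 kcal/mol for the fluoro member and 11.9 kcal/mol for the chloro member.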